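`C[C:8]1=[CH:9][C:6](=O)[C@H:2]1C1CC1`

Notes to self on this step. C8 carries a methyl group, C2 carries a cyclopropyl group and one hydrogen, C9 carries one hydrogen, and C6 is the carbonyl carbon. C8 and C9 share the ring double bond, while C6 sits between C9 and C2. The reactant as drawn contains a four-membered ring.

The step as drawn: `C[C:8]1=[CH:9][C:6](=O)[C@H:2]1C1CC1>>C/[C:8]([CH:9]=[C:6]=O)=[CH:2]\C1CC1`.

The step drawn here, read from left to right, is an electrocyclic ring opening of a cyclobutenone to a vinylketene.

Reading the two sides, C6-C2 breaks, C8-C2 rises to a double bond, C9-C8 drops to a single bond and C6-C9 rises to a double bond. C2 keeps its cyclopropyl group and C8 keeps its methyl group.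

The forecaster reasoned that the barrier would pay for breaking a carbon-carbon sigma bond and twisting the group on C2. Growing conjugation should pay some of that back as the ring opens. The cyclopropyl group should rotate outward and conjugate with the new pi system. That should ease the barrier and stabilise the open vinylketene as well. The forecaster judged that trading the ketone for a ketene would roughly cancel what the opening of the ring releases. It expected the product to end up above the reactant.

Bookkeeping before any height: energies are given in electronic energy at ωB97M-V/def2-TZVP//B3LYP-D3(BJ)/def2-SVP in the gas phase, unless something else is named, and a barrier is counted from the reactant at its lowest located minimum. The calculation gives the opening a barrier of 28.3 kcal/mol in electronic energy above the reactant at its lowest located minimum at ωB97M-V/def2-TZVP//B3LYP-D3(BJ)/def2-SVP in the gas phase. The blind forecast of 28.0 kcal/mol for the barrier in electronic energy above the reactant at its lowest located minimum at ωB97M-V/def2-TZVP//B3LYP-D3(BJ)/def2-SVP in the gas phase was 0.3 kcal/mol too low, which counts as a hit.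

Now the place where the count starts. The path has a start of its own, the minimum at its reactant end. That count yields a barrier of 27.9 kcal/mol in electronic energy above the minimum at the reactant end of the path at ωB97M-V/def2-TZVP//B3LYP-D3(BJ)/def2-SVP in the gas phase.

Next, the level of theory. Keeping the structures of the saddle point and of the minima on both sides as B3LYP-D3(BJ)/def2-SVP gave them, the barrier in electronic energy above the reactant at its lowest located minimum in the gas phase is 25.1 kcal/mol at B3LYP-D3(BJ)/def2-SVP, 24.9 kcal/mol at B3LYP/6-31G(d), 23.2 kcal/mol at B3LYP-D3(BJ)/def2-TZVP, 28.4 kcal/mol at ωB97X-D/def2-TZVP and 28.3 kcal/mol at ωB97M-V/def2-TZVP. Each of the other levels can now be set against the one that produced the geometries. Going from B3LYP-D3(BJ)/def2-SVP to B3LYP/6-31G(d)//B3LYP-D3(BJ)/def2-SVP, in electronic energy in the gas phase, moves the barrier, counted from the reactant at its lowest located minimum, by 0.2 kcal/mol, which counts as about the same. On the same footing, going from B3LYP-D3(BJ)/def2-SVP to B3LYP-D3(BJ)/def2-TZVP//B3LYP-D3(BJ)/def2-SVP, in electronic energy in the gas phase, lowers the barrier, counted from the reactant at its lowest located minimum, by 1.9 kcal/mol. The third comparison: going from B3LYP-D3(BJ)/def2-SVP to ωB97X-D/def2-TZVP//B3LYP-D3(BJ)/def2-SVP, in electronic energy in the gas phase, raises the barrier, counted from the reactant at its lowest located minimum, by 3.2 kcal/mol.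

Continuum solvent comes last, two media with two models each. Going from the gas phase to a conductor-like polarizable continuum model of acetonitrile at B3LYP-D3(BJ)/def2-SVP, in electronic energy, moves the barrier, counted from the reactant at its lowest located minimum, by 1.0 kcal/mol, which counts as about the same. For the other model of that medium, going from the gas phase to the SMD (solvation model based on density) continuum model of acetonitrile at B3LYP-D3(BJ)/def2-SVP, in electronic energy, raises the barrier, counted from the reactant at its lowest located minimum, by 1.1 kcal/mol. Switching media, going from the gas phase to a conductor-like polarizable continuum model of toluene at B3LYP-D3(BJ)/def2-SVP, in electronic energy, moves the barrier, counted from the reactant at its lowest located minimum, by 0.5 kcal/mol, which counts as about the same. With its partner model, going from the gas phase to the SMD (solvation model based on density) continuum model of toluene at B3LYP-D3(BJ)/def2-SVP, in electronic energy, moves the barrier, counted from the reactant at its lowest located minimum, by 0.7 kcal/mol, which counts as about the same.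

That leaves where the step leads. The path closes with a 2.0 kcal/mol reaction energy in electronic energy between the minima at the two ends of the path at ωB97M-V/def2-TZVP//B3LYP-D3(BJ)/def2-SVP in the gas phase. The same two ends show a -0.3 kcal/mol reaction energy in electronic energy between the minima at the two ends of the path at B3LYP-D3(BJ)/def2-SVP in the gas phase. The final count shows a 1.0 kcal/mol reaction energy in electronic energy between the separate, relaxed molecules of the two sides at ωB97M-V/def2-TZVP//B3LYP-D3(BJ)/def2-SVP in the gas phase. The blind forecast of 4.0 kcal/mol for the reaction energy in electronic energy between the separate, relaxed molecules of the two sides at ωB97M-V/def2-TZVP//B3LYP-D3(BJ)/def2-SVP in the gas phase was 3.0 kcal/mol too high.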